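On the reacting atoms of `O=[C:2]1[CH:1]=[C:6](C2CCC2)[CH2:9]1`, C2 carries the carbonyl oxygen, C6 a cyclobutyl group, C1 one hydrogen and C9 two hydrogens. The other side of the step is `O=[C:2]=[CH:1][C:6](C1CCC1)=[CH2:9]`. As drawn, from left to right, this step is an electrocyclic ring opening of a cyclobutenone to a vinylketene. The left-hand molecule is a four-membered cyclic ketone whose ring holds one carbon-carbon double bond, C1-C6, and the methylene carbon C9 bonded to both C2 and C6. In the right-hand molecule the reacting atoms form an open chain running from the ketene oxygen on C2 through C1 to C6, with C9 as a terminal methylene on C6. C2-C9 breaks. No pair of atoms that stood apart becomes bonded. C2-C1 rises to a double bond, C6-C9 rises to a double bond, and C1-C6 drops to a single bond. The geometries come from B3LYP-D3(BJ)/def2-SVP and stay the same at both levels; reaction energies are differences between the reactant and the product, each at its lowest located minimum; the comparison is of electronic energies in the gas phase. For this step the calculation gives a reaction energy of -2.5 kcal/mol at B3LYP-D3(BJ)/def2-SVP and of -0.7 kcal/mol at ωB97M-V/def2-TZVP, a shift of +1.8 kcal/mol. In this class, with 919 steps counted, the median shift is +2.6 kcal/mol and eight of ten fall between +1.2 kcal/mol and +4.1 kcal/mol; among those counted, this step lies inside that span. Given a further step of the class, the class's rule gives that step's reaction energy at ωB97M-V/def2-TZVP as the one at B3LYP-D3(BJ)/def2-SVP plus 2.6 kcal/mol, usually to within 1.5 kcal/mol, as far as that span reaches from the median; it is the shift's spread that the margin measures: how near either level comes to the true value is another matter. For this step the rule yields -2.5 kcal/mol plus 2.6 kcal/mol, that is 0.1 kcal/mol; the value computed at ωB97M-V/def2-TZVP is -0.7 kcal/mol, 0.8 kcal/mol away, inside the margin.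

How often such an estimate holds was counted on some computed cases of the class; for further cases it may hold less often.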